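The reactant side holds two molecules, drawn with their labels in the reaction `F[C:1]([CH:9]=[CH2:5])=[CH2:8].C1CC1[CH:6]=[O:7]>>F[C:1]1=[CH:9][CH2:5][C@H:6](C2CC2)[O:7][CH2:8]1`. Of the two, partner A is `[CH2:5]=[CH:9][C:1](=[CH2:8])F`, which bears C1, C5, C8 and C9, and partner B is `[O:7]=[CH:6]C1CC1`, which bears C6 and O7. As drawn, partner A is a butadiene chain with fluorine on an inner carbon, and partner B is an aldehyde whose carbonyl carbon is attached to a cyclopropyl ring. The bonds C5-C6 and C8-O7 form, and a six-membered ring containing oxygen closes. In the calculation, the reactant end of the path is one complex in which the two partners lie side by side.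

In e, and in the order reactant end of the path, transition state, product end, the labelled atoms bear these IAO charges, at B3LYP-D3(BJ)/def2-SVP: C5 -0.27, -0.29, -0.25; C9 -0.15, -0.13, -0.21; C1 0.28, 0.26, 0.26; C8 -0.35, -0.16, -0.06; C6 0.27, 0.15, 0.11; O7 -0.40, -0.43, -0.39.

The carbonyl carbon of partner B lies between the cyclopropyl ring and the oxygen, and on the way to the transition state C6 has become more negative by 0.12 e: the largest such shift among the labelled atoms. The methylene end of partner A next to the fluorine-bearing carbon is the atom that becomes bonded to the oxygen; among the labelled atoms C8 has become more positive by 0.19 e on the way to the transition state, more than any other.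

The Wiberg bond orders (IAO basis, at B3LYP-D3(BJ)/def2-SVP) of the bonds that change, again at the reactant end of the path, the transition state and the product end: C5-C6 0.00, 0.46, 0.99; C8-O7 0.01, 0.39, 0.98; C9-C1 1.08, 1.39, 1.84; C5-C9 1.90, 1.42, 1.02; C1-C8 1.82, 1.40, 1.00; C6-O7 1.87, 1.42, 0.94.

Over the bonds that form or break (C5-C6 and C8-O7), and not over those that only change their order, the synchronicity at the transition state comes to 0.92; at 1 all of them would have gone through the same share of their change in bond order. The reacting atoms of the exo transition state form a ring of six atoms, and both molecules are distorted there: to reach its shape at the transition state partner A needs 28.6 kcal/mol of electronic energy and partner B 16.4 kcal/mol at B3LYP-D3(BJ)/def2-SVP in the gas phase: the larger part of the distortion is partner A's. Set against the distortion of the butadiene chain and the aldehyde group, the computed structures show an electronic interaction energy of -16.4 kcal/mol between the two distorted partners at the transition state at B3LYP-D3(BJ)/def2-SVP in the gas phase.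

Reactant end of the path, transition state, product end: in that order, the sum of the Wiberg orders of the changing bonds that end at one atom: C6 (C5-C6 and C6-O7): 1.87, 1.88, 1.93, all three within 0.10 of each other; C8 (C8-O7 and C1-C8): 1.83, 1.79, 1.98, the transition state's neither the lowest nor the highest of the three by as much as 0.10.

For the closure of the oxygen-containing ring from the fluorinated chain and the aldehyde, the calculation gives a barrier of 33.5 kcal/mol in electronic energy above the separated molecules at ωB97M-V/def2-TZVP//B3LYP-D3(BJ)/def2-SVP in the gas phase.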